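The bonds to be made and broken are read off `C[O:1][C:4](=O)C[N:8]=[C:9](C)C>>C[O:1][C:9](C)(C)[N:8]1C[C:4]1=O`: C4-N8 and C9-O1 form, and C4-O1 breaks. The class of this step gathers steps that start from one molecule, drawn from a public data set and recomputed alike, in each of which, as here, a carbon-nitrogen bond forms, a carbon-oxygen bond forms, a carbon-oxygen bond breaks and a carbon-nitrogen double bond becomes a single bond. For the class it counts which bonds change and which of them share an atom, nothing else in the molecule; no member has more than 9 non-hydrogen atoms. The reactant is an open chain with a methyl ester at one end and an imine at the other. C4 is the carbonyl carbon of the ester: it bears the carbonyl oxygen, a methylene carbon and O1, and O1 carries the methyl group of the ester. The methylene carbon links C4 to N8, the imine nitrogen. N8 is joined by a double bond to C9, which bears two methyl groups. The reactant has no ring and no formal charge. In the step, O1 passes from C4 to C9, and N8 takes its place at C4. C9-N8 drops to a single bond. At the saddle point the reacting atoms O1, C4, N8 and C9 form a ring of four atoms. New in the neutral product is a lactam ring of three atoms, closed by N8, C4 and the methylene carbon, with the carbonyl group at C4. C9 now bears O1, N8 and its two methyl groups. Barriers from the minimum at the reactant end of the path, in electronic energy, in the gas phase, on geometries optimised at B3LYP-D3(BJ)/def2-SVP. From B3LYP/def2-SVP to B3LYP-D3(BJ)/def2-SVP this step's barrier goes from 72.9 kcal/mol to 70.7 kcal/mol: by -2.2 kcal/mol. Among the 74 steps of its class computed alike the median move is -0.4 kcal/mol; between -1.6 kcal/mol and +0.2 kcal/mol lie eight of ten: this step lies under the lower end of that span. In the median the class hardly moves, by -0.4 kcal/mol: what matters is the allowance; for a next step of this class computed alike, add the class's median to its barrier at B3LYP/def2-SVP and allow 1.2 kcal/mol either way for the barrier at B3LYP-D3(BJ)/def2-SVP: eight of ten or more of the counted steps lay inside. Two distances for this step: 2.2 kcal/mol between its barriers at B3LYP/def2-SVP and at B3LYP-D3(BJ)/def2-SVP as they stand, 1.8 kcal/mol once the median is added (72.5 kcal/mol): the latter is outside the allowance. This step is one of the 74 steps counted.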